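We begin with the frontier orbital energies of the two molecules on the board, in this reaction: `O=[C:1]=[C:8](Cl)Cl.CC[C:2]#[C:7]CC>>CC[C:2]1=[C:7](CC)[C:8](Cl)(Cl)[C:1]1=O`. Partner A is `O=[C:1]=[C:8](Cl)Cl`, which bears C1 and C8, and partner B is `CC[C:2]#[C:7]CC`, which bears C2 and C7. Our convention comes now: unless something else is named, barriers are counted from the complex of the two partners and given in free energy (harmonic, 1 M), in the gas phase, at B3LYP-D3(BJ)/def2-SVP. Partner A brings the HOMO of partner A at -6.5 eV and the LUMO of partner A at -2.6 eV. Partner B brings the HOMO of partner B at -6.8 eV and the LUMO of partner B at 1.2 eV. Which pairing of a filled orbital with an empty one lies closer? The gap from the HOMO of partner A to the LUMO of partner B, 7.7 eV, is larger than the gap from the HOMO of partner B to the LUMO of partner A, 4.2 eV.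

Now let us read the structures. C1 bears the oxygen, C8 bears two chlorine atoms, and C2 and C7 each bear an ethyl group. The new bonds are C8-C7 and C1-C2. C8-C1 drops to a single bond, and the triple bond C2-C7 ends as a double bond. As drawn, from left to right, this step is a [2+2] cycloaddition of a ketene with an alkyne to a cyclobutenone.

Several questions are open for us. Do the two new bonds grow at the same pace? Where between the two ends of the path does the saddle point lie? Which partner gives up electrons on the way there?

By bond order is meant the Wiberg bond order in the IAO basis, by charge the IAO charge. The optimised saddle point has C8-C7 at 2.78 Å and C1-C2 at 1.75 Å at the transition state. The finished ring has C8-C7 at 1.52 Å at the product end of the path and C1-C2 at 1.49 Å. At the transition state, C1-C2 is further along than C8-C7. In the calculation we find a C8-C7 bond order of 0.10 at the transition state and a C1-C2 bond order of 0.53. Put as progress, C8-C7 has made 10% of its change in bond order, and C1-C2 has made 52% of its change in bond order. The multiple bonds of the two partners stand at a C8-C1 bond order of 1.44 and a C2-C7 bond order of 2.23. On average the two forming bonds stand at 31% of their change in bond order, and the saddle point is early. As for the electrons, partner B has given up 0.35 e of charge at the transition state, and partner A has taken up 0.35 e of charge at the transition state.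

How high is the climb to this point? The calculation gives a 14.0 kcal/mol barrier in free energy (harmonic, 1 M) above the complex of the two partners at B3LYP-D3(BJ)/def2-SVP in the gas phase. And where does the step end? The path closes with a -46.9 kcal/mol reaction energy in free energy (harmonic, 1 M) between the minima at the two ends of the path at B3LYP-D3(BJ)/def2-SVP in the gas phase.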